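Here is the step you asked about: `[Au+:4]<-1(<-[P:3](C)(C(C)(C)C)C(C)(C)C)<-[C:5](#[C:2]1c1cc(-c2cc(-c3c4cnccc4ccc3)nn2CC)nnc1[NH2:1])C>>[Au:4]([C:2]1=[C:5]([NH2+:1]c2c1cc(-c1cc(-c3c4cnccc4ccc3)nn1CC)nn2)C)<-[P:3](C(C)(C)C)(C)C(C)(C)C`. Start at the far end, on the isoquinoline, two fused six-membered rings with one ring nitrogen. It is bonded to a pyrazole, a five-membered ring with adjacent nitrogens, one of which carries an ethyl group. The pyrazole is bonded in turn to a pyridazine, a six-membered ring with adjacent nitrogens. Neighbouring carbons of that ring carry the amino nitrogen N1 and the alkyne carbon C2. C2 is triply bonded to C5, and C5 carries a methyl group. The gold atom Au4 is held by C2 and C5 together. Arrows in the drawing mark ligand atoms that lend electrons to the metal, and arrows from neighbouring carbons stand for one side-on hold. In the starting complex Au4 carries di-tert-butylmethylphosphine. OrbMol v2 (a neural network potential) supplied both geometries and energies. By the drawing, C5-N1 forms while Au4-C5 breaks. What happens here is the closure of a five-membered ring by a neighbouring heteroatom on a gold-bound alkyne. What charge does the whole complex carry? The complex carries a single positive charge in all, with no counterion. How far along is the ring closure when the path peaks? C5-N1 is 2.30 Å at the top and 1.53 Å at the finish. Au4-C5 comes to 2.93 Å at the top, against 2.31 Å at the outset and 3.19 Å at the finish. Does gold let go of C2 as well? At the outset Au4-C2 is 2.28 Å, at the top 2.12 Å, at the finish 2.07 Å. What becomes of the alkyne? C2-C5 moves from 1.22 Å at the outset to 1.26 Å at the top and to 1.34 Å at the finish. At the top the angle Au4-C2-C5 comes to 118°; it is 76° at the outset and 138° at the finish. Does the phosphine feel any of this? At the top Au4-P3 comes to 2.31 Å; it is 2.32 Å at the outset and 2.33 Å at the finish. The angle P3-Au4-C2 is 169° both at the top and at the finish. OrbMol v2 aims to copy ωB97M-V/def2-TZVPD, and a small network taught at that level on like steps corrected the electronic energies. How much energy does the closure cost? The measure is gas-phase electronic energy, from the first minimum, unless noted. The path passes through a saddle point 15.8 kcal/mol above the start in electronic energy. The path began from one initial conformer. The same saddle gives a barrier that comes to 18.0 kcal/mol in electronic energy for the way back. The end lies 2.2 kcal/mol below the start in electronic energy. Zero-point energy is left out of the electronic energies. The path also carries a free energy barrier of 16.5 kcal/mol at 298 K and one atmosphere (low modes treated after Grimme). In free energy at 298 K the end lies at 2.0 kcal/mol against the start. The correction enters the electronic energy only, and the thermal terms are the potential's own.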